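Begin where the forecaster began. It could see the two structures, the bonds that change, the level and the medium, and it could see no number from the calculation. You stand in the same place now. Here is the step as drawn: `COC(=O)[CH-:5][N+:3](=O)[O-].CN[C:4](=O)[CH:6]=[CH2:8]>>CN/[C:4]([O-])=[CH:6]\[CH2:8][C@H:5](C(=O)OC)[N+:3](=O)[O-]`. The step drawn here, read from left to right, is a conjugate addition to an unsaturated carbonyl compound. Partner A is `COC(=O)[CH-:5][N+:3](=O)[O-]`, which bears N3 and C5, and partner B is `[CH2:8]=[CH:6][C:4](=O)NC`, which bears C4, C6 and C8.

What can you read off the drawing? C5 carries one hydrogen, the nitro group, the ester group and a formal negative charge. C8 is the methylene end of the alkene, and C6 joins it to the amide carbon C4, which bears the oxygen and the methylamino group. One new bond is drawn, C5-C8, and nothing is drawn as breaking. C8-C6 drops to a single bond, C6-C4 rises to a double bond and the carbonyl bond of C4 drops to a single bond, and on the right the negative charge of C5 now stands on the oxygen of C4.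

How would you reason from there with no computer at hand? The forecaster reasoned that the charge on C5 is spread over the nitro and ester groups, and that this should make partner A a soft, weak nucleophile. The forecaster argued that donation from the amide nitrogen into the carbonyl should blunt partner B as an electrophile. Both factors were expected to push the barrier up. The forecaster expected the loss of freedom when two molecules become one to add to the free-energy barrier. From all this it inferred a value for the barrier. The forecaster reasoned that an amide oxygen should be a poorer home for the charge than partner A, and it concluded that the driving force would be weak. It expected a late transition state from that weak driving force. It also guessed a value for the length of the forming bond at that point.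

Now turn to the calculation. How close have the two carbons come, and where does the path take them? The optimised structures have C5-C8 at 1.62 Å at the product end of the path and C5-C8 at 1.85 Å at the transition state. The forecast of 2.10 Å for C5-C8 came out 0.25 Å too long.

Two terms come in from here on: by bond order is meant the Wiberg bond order in the IAO basis, by charge the IAO charge, at B3LYP-D3(BJ)/ma-def2-SVP (with p functions on hydrogen). Now take the changing bonds at the saddle point one at a time. The new bond shows C5-C8 with a bond order of 0.60 at the transition state. Along partner B the calculation finds C8-C6 with a bond order of 1.34 and C6-C4 with a bond order of 1.22, and on partner A stands C5-N3 with a bond order of 1.05. C5-C8 has covered 70% of the way to its product bond order. The blind forecast that the transition state would be late holds: the saddle point is late.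

Look next at the charge that crosses between the partners. Partner A has given up 0.45 e of charge at the transition state, and partner B has taken up 0.45 e of charge at the transition state. At one end of the new bond, you can set C5 with a charge of -0.27 e at the reactant end of the path beside C5 with a charge of -0.16 e at the transition state. At the other end, set C8 with a charge of -0.26 e at the reactant end of the path beside C8 with a charge of -0.22 e at the transition state. Which frontier pairing lies closer in energy? The gap from the HOMO of partner A to the LUMO of partner B at B3LYP-D3(BJ)/ma-def2-SVP (with p functions on hydrogen), 4.6 eV, is smaller than the gap from the HOMO of partner B to the LUMO of partner A at B3LYP-D3(BJ)/ma-def2-SVP (with p functions on hydrogen), 5.9 eV.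

Now the energies. Barriers are counted from the separated molecules; unless something else is named they are given in free energy (harmonic, 1 atm), in a conductor-like polarizable continuum model of dimethyl sulfoxide, at ωB97M-V/def2-TZVP//B3LYP-D3(BJ)/ma-def2-SVP (with p functions on hydrogen); the geometries were optimised in that medium too. What does it cost to distort the partners? The electronic distortion energy of partner B at B3LYP-D3(BJ)/ma-def2-SVP (with p functions on hydrogen) in a conductor-like polarizable continuum model of dimethyl sulfoxide, 16.5 kcal/mol, is larger than that of partner A, 8.7 kcal/mol. Set against those two stands an electronic interaction energy of -10.7 kcal/mol between the two distorted partners at the transition state at B3LYP-D3(BJ)/ma-def2-SVP (with p functions on hydrogen) in a conductor-like polarizable continuum model of dimethyl sulfoxide. How do the two sides of the reaction compare? The calculation places between them a reaction energy of 26.5 kcal/mol in free energy (harmonic, 1 atm) between the separate, relaxed molecules of the two sides at ωB97M-V/def2-TZVP//B3LYP-D3(BJ)/ma-def2-SVP (with p functions on hydrogen) in a conductor-like polarizable continuum model of dimethyl sulfoxide. And the medium? Going from the gas phase to a conductor-like polarizable continuum model of dimethyl sulfoxide at B3LYP-D3(BJ)/ma-def2-SVP (with p functions on hydrogen), both on the geometries optimised in a conductor-like polarizable continuum model of dimethyl sulfoxide, in electronic energy, raises the barrier, counted from the separated molecules, by 13.9 kcal/mol. Counting the climb in electronic energy, the calculation gives a 14.4 kcal/mol barrier in electronic energy above the separated molecules at B3LYP-D3(BJ)/ma-def2-SVP (with p functions on hydrogen) in a conductor-like polarizable continuum model of dimethyl sulfoxide. Last, how high is the free-energy barrier across the methods? On the geometries optimised at B3LYP-D3(BJ)/ma-def2-SVP (with p functions on hydrogen), the saddle point's and those of the minima on both sides, the barrier in free energy (harmonic, 1 atm) above the separated molecules in a conductor-like polarizable continuum model of dimethyl sulfoxide comes to 28.5 kcal/mol at B3LYP-D3(BJ)/ma-def2-SVP (with p functions on hydrogen), 30.4 kcal/mol at B3LYP-D3(BJ)/def2-TZVP, 31.0 kcal/mol at M06-2X/def2-TZVP, 31.6 kcal/mol at ωB97X-D/def2-TZVP and 31.3 kcal/mol at ωB97M-V/def2-TZVP. The blind forecast of 18.0 kcal/mol for the barrier in free energy (harmonic, 1 atm) above the separated molecules at ωB97M-V/def2-TZVP//B3LYP-D3(BJ)/ma-def2-SVP (with p functions on hydrogen) in a conductor-like polarizable continuum model of dimethyl sulfoxide came out 13.3 kcal/mol too low.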